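`O=[N+]([O-])c1ccc([C:7]#[N+:2][O-:1])cc1.COC[CH:9]=[CH2:8]>>COC[C@H:9]1[O:1][N:2]=[C:7](c2ccc([N+](=O)[O-])cc2)[CH2:8]1`

`O=[N+]([O-])c1ccc([C:7]#[N+:2][O-:1])cc1.CS[CH:9]=[CH2:8]>>CS[C@@H:9]1[O:1][N:2]=[C:7](c2ccc([N+](=O)[O-])cc2)[CH2:8]1`

Each of the two reactions drawn here, read from left to right, is a 1,3-dipolar cycloaddition of a nitrile oxide to an alkene.

The methoxymethyl member and the methylthio member start from the same nitrile oxide, para-nitrobenzonitrile oxide. Its reacting atoms are C7, N2 and O1: C7 is triply bonded to N2, and N2 is singly bonded to O1, with a formal positive charge on N2 and a formal negative charge on O1. C7 also carries the para-nitrophenyl ring. The partner in each member is a monosubstituted alkene, in which the terminal methylene carbon C8 is doubly bonded to C9. In each reaction two bonds form, C7-C8 and O1-C9, and none breaks. C8-C9 drops to a single bond, and C7-N2, triple in the nitrile oxide, is drawn as a double bond in the product. The alkene of the methoxymethyl member is allyl methyl ether, where C9 bears a methoxymethyl group attached through its methylene carbon. The alkene of the methylthio member is methyl vinyl sulfide, where C9 bears a methylthio group attached through sulfur. That group is the one change between the members, and it sits directly on C9, an atom that gains a bond. Each product is an isoxazoline, a ring of five atoms running O1, N2, C7, C8, C9, with the para-nitrophenyl ring on C7 and the varied group on C9, which is a stereocentre in the product.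

All barriers here are electronic energies in the gas phase; the zero of both barriers is the separated molecules; two barriers that lie 1.0 kcal/mol or less apart count as too close to call; both levels are asked on one set of geometries, optimised at B3LYP-D3(BJ)/def2-SVP. The barriers at B3LYP-D3(BJ)/def2-SVP are 6.0 kcal/mol for the methoxymethyl member and 4.5 kcal/mol for the methylthio member, a gap of 1.5 kcal/mol with the methylthio member as the lower. At B3LYP-D3(BJ)/def2-TZVP the barrier is 8.7 kcal/mol for the methoxymethyl member and 7.0 kcal/mol for the methylthio member; the methylthio member's is the lower by 1.7 kcal/mol. From B3LYP-D3(BJ)/def2-SVP to B3LYP-D3(BJ)/def2-TZVP the methoxymethyl member's barrier moves by +2.7 kcal/mol and the methylthio member's by +2.5 kcal/mol; the gap, the methylthio member's barrier less the methoxymethyl member's, goes from -1.5 kcal/mol to -1.7 kcal/mol: a move of 0.2 kcal/mol. Over 781 counted pairs, made of 884 reactions of this class, a gap moves by 0.3 kcal/mol in the median where a barrier moves by 2.8 kcal/mol (sizes alone), and by 0.7 kcal/mol or less in eight pairs of ten; among the 445 pairs with a called gap at B3LYP-D3(BJ)/def2-SVP the order is the same at B3LYP-D3(BJ)/def2-TZVP for 378, the other way round for none and too close to call for 67; this pair is one of those counted. If a further pair of this class is in question, the gap at B3LYP-D3(BJ)/def2-TZVP is usually found within 0.7 kcal/mol of the gap at B3LYP-D3(BJ)/def2-SVP; the barriers themselves move at least twice as far: 2.8 kcal/mol in the median against 0.3 kcal/mol; how true either level is lies outside these numbers. This pair's gap moves by 0.2 kcal/mol, within the 0.7 kcal/mol that eight of ten keep; the order of the two holds, with the methylthio member the lower at B3LYP-D3(BJ)/def2-SVP as at B3LYP-D3(BJ)/def2-TZVP.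

How often such an estimate holds was counted on some computed cases of the class; for further cases it may hold less often.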